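`CC[C:6]#[N+:9][CH2-:1].CC(=O)O[CH:4]=[CH2:5]`

What does exchanging the group on C4, from acetoxy to trifluoromethyl, do to the barrier of this ring closure and to its transition state?

The acetoxy member is drawn `CC[C:6]#[N+:9][CH2-:1].CC(=O)O[CH:4]=[CH2:5]>>CC[C:6]1=[N:9][CH2:1][CH2:5][C@H:4]1OC(C)=O`, and the trifluoromethyl member is drawn `CC[C:6]#[N+:9][CH2-:1].FC(F)(F)[CH:4]=[CH2:5]>>CC[C:6]1=[N:9][CH2:1][CH2:5][C@@H:4]1C(F)(F)F`. In the acetoxy member C4 bears the single-bonded oxygen of the ester group. In the trifluoromethyl member C4 bears the carbon of the trifluoromethyl group. C5 is the unsubstituted end of the double bond in both. The other molecule, `CC[C:6]#[N+:9][CH2-:1]`, is the same in both members: C1 is the methylene end with the formal negative charge, and C6 carries the ethyl group and is joined to N9 by a triple bond. Two bonds form, C6-C4 and C1-C5, and C4-C5 drops to a single bond. The changed group stands on an atom that gains a bond. The product, `CCC1=NCC[C@H]1OC(C)=O` in the acetoxy member, is a five-membered ring containing a carbon-nitrogen double bond.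

The forecaster reasoned that the barrier would depend mainly on how low the empty orbital of the alkene would lie. The acetoxy oxygen was expected to donate a lone pair into the double bond and to raise that empty orbital. The trifluoromethyl group should instead withdraw electron density inductively and lower it. The forecaster expected the trifluoromethyl member to have the lower barrier, and it guessed a figure for the gap.

Unless something else is named, barriers are counted from the separated molecules and given in electronic energy, in the gas phase, at ωB97M-V/def2-TZVP//B3LYP-D3(BJ)/def2-SVP. The blind forecast that the trifluoromethyl member would have the lower barrier holds: the barrier in electronic energy above the separated molecules at ωB97M-V/def2-TZVP//B3LYP-D3(BJ)/def2-SVP in the gas phase for the trifluoromethyl member, 0.0 kcal/mol, is lower than that for the acetoxy member, 4.7 kcal/mol. As for the margin, the blind forecast of 3.0 kcal/mol for the gap by which the trifluoromethyl member would lie below the other, both barriers taken in electronic energy above the separated molecules at ωB97M-V/def2-TZVP//B3LYP-D3(BJ)/def2-SVP in the gas phase, came out 1.7 kcal/mol too small, which counts as a hit. In the calculation, the barrier in electronic energy above the separated molecules at ωB97M-V/def2-TZVP//B3LYP-D3(BJ)/def2-SVP in the gas phase of the acetoxy member lies 4.7 kcal/mol above that of the trifluoromethyl member.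

Now to the two transition states. By bond order is meant the Wiberg bond order in the IAO basis, by charge the IAO charge, at B3LYP-D3(BJ)/def2-SVP. The group stands on C4. The bond to ask about next is C6-C4. For that bond, C6-C4 at the transition state of the trifluoromethyl member, 2.50 Å, is longer than that bond at the transition state of the acetoxy member, 2.40 Å. At the unsubstituted end of the alkene, C1-C5 at the transition state of the acetoxy member, 2.49 Å, is shorter than that bond at the transition state of the trifluoromethyl member, 2.54 Å. Judged by progress, at the transition state of the acetoxy member, C1-C5 and C6-C4 are about equally far along, and C1-C5 and C6-C4 are about equally far along at the transition state of the trifluoromethyl member. The transition state is early in both members.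

As for where the step ends, the reaction energy in electronic energy between the separate, relaxed molecules of the two sides at ωB97M-V/def2-TZVP//B3LYP-D3(BJ)/def2-SVP in the gas phase for the trifluoromethyl member, -80.9 kcal/mol, is lower than that for the acetoxy member, -78.5 kcal/mol. Taken at the level of the geometries, the barrier in electronic energy above the separated molecules at B3LYP-D3(BJ)/def2-SVP in the gas phase for the acetoxy member, 1.7 kcal/mol, is higher than that for the trifluoromethyl member, -3.3 kcal/mol.

The charges remain. At C4, which bears the changed group, the charge on C4 at the transition state of the trifluoromethyl member, -0.22 e, is more negative than that at the transition state of the acetoxy member, 0.02 e. For the two atoms of the other molecule, the two members are about the same in the charge on C6 and the charge on C1, all at the transition state. At C5, the charge on C5 at the transition state of the acetoxy member, -0.35 e, is more negative than that at the transition state of the trifluoromethyl member, -0.29 e.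

Does the charge on C5 go along with the barrier here?

In this pair the lower barrier in electronic energy above the separated molecules at ωB97M-V/def2-TZVP//B3LYP-D3(BJ)/def2-SVP in the gas phase goes with the less negative charge on C5 at the transition state.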